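`COC=[C:2]=[O:9].C[C:5](Cl)=[C:1]=O`

In the first molecule a methoxy group sits on the carbon next to C2, and C2 carries O9 as a doubly bonded oxygen. In the second molecule C5 bears a methyl group and a chlorine, and its neighbour C1 carries a doubly bonded oxygen. The reaction as drawn is `COC=[C:2]=[O:9].C[C:5](Cl)=[C:1]=O>>CO/C=[C:2]1/[O:9][C:1](=O)[C@:5]1(C)Cl`. The step drawn here, read from left to right, is a [2+2] cycloaddition of two ketenes to a 4-alkylidene beta-lactone (the diketene type).

C5-C2 and C1-O9 are the new bonds. C5-C1 drops to a single bond, and C2-O9 drops to a single bond. C2 stays doubly bonded to the carbon that bears the methoxy group. The product as drawn holds a four-membered ring.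

How high should the climb be? The forecaster reasoned that the methoxy group would push electron density into its ketene and that the chlorine and methyl would pull density out of the other, though it was mistaken about the methyl, which is a weak donor. It argued that a donor ketene meeting an acceptor ketene should ease the barrier, but that a formally forbidden closure should still cost energy.

What should the whole step release? The forecaster reasoned that two cumulated double bonds would give way to two new sigma bonds and an ester carbonyl. It expected the four-membered ring and the methoxy group's lost link to the ketene to take some of that back. It thought the enol ether of the product should help, and it expected the step to run downhill.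

Now the barrier needs a number. What follows is electronic energy at ωB97M-V/def2-TZVP on geometries from B3LYP-D3(BJ)/def2-SVP in the gas phase wherever nothing else is named, with each barrier counted from the separated molecules. The climb to the saddle point comes to a barrier of 14.0 kcal/mol in electronic energy above the separated molecules at ωB97M-V/def2-TZVP//B3LYP-D3(BJ)/def2-SVP in the gas phase. Concerning the height of that saddle point, the blind forecast of 20.0 kcal/mol for the barrier in electronic energy above the separated molecules at ωB97M-V/def2-TZVP//B3LYP-D3(BJ)/def2-SVP in the gas phase was 6.0 kcal/mol too high.

Where else can the count start? A second count comes to a barrier of 18.5 kcal/mol in electronic energy above the complex of the two partners at ωB97M-V/def2-TZVP//B3LYP-D3(BJ)/def2-SVP in the gas phase.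

What happens when the structures stay and the method for the energy changes? Keeping the structures of the saddle point and of the minima on both sides as B3LYP-D3(BJ)/def2-SVP gave them, the barrier in electronic energy above the separated molecules in the gas phase is 11.1 kcal/mol at B3LYP-D3(BJ)/def2-SVP, 13.4 kcal/mol at M06-2X/6-311+G(d,p), 11.9 kcal/mol at PBE0-D3(BJ)/def2-TZVP, 17.0 kcal/mol at ωB97X-D/def2-TZVP and 14.0 kcal/mol at ωB97M-V/def2-TZVP. Taken one at a time, going from B3LYP-D3(BJ)/def2-SVP to M06-2X/6-311+G(d,p)//B3LYP-D3(BJ)/def2-SVP, in electronic energy in the gas phase, raises the barrier, counted from the separated molecules, by 2.4 kcal/mol. Next, going from B3LYP-D3(BJ)/def2-SVP to PBE0-D3(BJ)/def2-TZVP//B3LYP-D3(BJ)/def2-SVP, in electronic energy in the gas phase, moves the barrier, counted from the separated molecules, by 0.8 kcal/mol, which counts as about the same. Then, going from B3LYP-D3(BJ)/def2-SVP to ωB97X-D/def2-TZVP//B3LYP-D3(BJ)/def2-SVP, in electronic energy in the gas phase, raises the barrier, counted from the separated molecules, by 5.9 kcal/mol.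

The surroundings come last, with two continuum treatments for each of two solvents. Going from the gas phase to a conductor-like polarizable continuum model of acetonitrile at B3LYP-D3(BJ)/def2-SVP, in electronic energy, lowers the barrier, counted from the separated molecules, by 1.3 kcal/mol. Going from the gas phase to the SMD (solvation model based on density) continuum model of acetonitrile at B3LYP-D3(BJ)/def2-SVP, in electronic energy, lowers the barrier, counted from the separated molecules, by 1.5 kcal/mol. Going from the gas phase to a conductor-like polarizable continuum model of toluene at B3LYP-D3(BJ)/def2-SVP, in electronic energy, moves the barrier, counted from the separated molecules, by 0.7 kcal/mol, which counts as about the same. Going from the gas phase to the SMD (solvation model based on density) continuum model of toluene at B3LYP-D3(BJ)/def2-SVP, in electronic energy, moves the barrier, counted from the separated molecules, by 0.5 kcal/mol, which counts as about the same.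

Where does the step lead? The path ends with a reaction energy of -39.2 kcal/mol in electronic energy between the minima at the two ends of the path at ωB97M-V/def2-TZVP//B3LYP-D3(BJ)/def2-SVP in the gas phase. The step also has a reaction energy of -36.5 kcal/mol in electronic energy between the minima at the two ends of the path at B3LYP-D3(BJ)/def2-SVP in the gas phase. The calculation adds a reaction energy of -43.6 kcal/mol in electronic energy between the separate, relaxed molecules of the two sides at ωB97M-V/def2-TZVP//B3LYP-D3(BJ)/def2-SVP in the gas phase. The blind forecast of -30.0 kcal/mol for the reaction energy in electronic energy between the separate, relaxed molecules of the two sides at ωB97M-V/def2-TZVP//B3LYP-D3(BJ)/def2-SVP in the gas phase was 13.6 kcal/mol too high.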